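The bonds that have to be made and broken can be read from the labels of `C[CH2:4][OH:9].COC[C:8](c1ncco1)=[O:6]>>C[CH:4]=[O:9].COC[C@H:8](c1ncco1)[OH:6]`. H4-C4 breaks and H4-C8 forms, so H4 passes from carbon to carbon. O9-H9 breaks and H9-O6 forms, so H9 passes from oxygen to oxygen. C4-O9 rises to a double bond, and C8-O6 drops to a single bond. The carbon skeletons stay as drawn: the methyl group stays on C4, and the methoxymethyl arm and the ring stay on C8.

As drawn, from left to right, this step is an uncatalysed transfer of two hydrogens from an alcohol to a carbonyl group.

C4 ends as the carbonyl carbon of `CC=O`, and C8 ends as a stereocentre in `COC[C@@H](O)c1ncco1`.

How high is the saddle point that connects these two sides? Is that height one number, or does it depend on how the energy is worked out on the same structures? What does a continuum medium do to it? And where does the step end, measured against where it starts?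

The height comes first, and it needs a stated convention. What follows is electronic energy at ωB97M-V/def2-TZVP on geometries from B3LYP-D3(BJ)/def2-SVP in the gas phase, with each barrier counted from the separated molecules, wherever nothing else is named. In those terms the step has a barrier that comes to 28.2 kcal/mol in electronic energy above the separated molecules at ωB97M-V/def2-TZVP//B3LYP-D3(BJ)/def2-SVP in the gas phase.

Does that number stay put when the structures stay and the level of theory changes? Keeping the structures of the saddle point and of the minima on both sides as B3LYP-D3(BJ)/def2-SVP gave them, the barrier in electronic energy above the separated molecules in the gas phase is 19.7 kcal/mol at B3LYP-D3(BJ)/def2-SVP, 27.4 kcal/mol at M06-2X/6-311+G(d,p), 26.5 kcal/mol at M06-2X/6-31G(d), 22.4 kcal/mol at PBE0-D3(BJ)/def2-TZVP and 28.2 kcal/mol at ωB97M-V/def2-TZVP.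

How far does each of these lie from the level on which the geometry was optimised? That level is the common reference for the next three comparisons. From B3LYP-D3(BJ)/def2-SVP to M06-2X/6-311+G(d,p)//B3LYP-D3(BJ)/def2-SVP the barrier, counted from the separated molecules, rises by 7.7 kcal/mol; both barriers are in electronic energy in the gas phase. In the second comparison, from B3LYP-D3(BJ)/def2-SVP to M06-2X/6-31G(d)//B3LYP-D3(BJ)/def2-SVP the barrier, counted from the separated molecules, rises by 6.8 kcal/mol; both barriers are in electronic energy in the gas phase. For the third comparison, from B3LYP-D3(BJ)/def2-SVP to PBE0-D3(BJ)/def2-TZVP//B3LYP-D3(BJ)/def2-SVP the barrier, counted from the separated molecules, rises by 2.7 kcal/mol; both barriers are in electronic energy in the gas phase.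

The last question about the height concerns the medium: what happens to the barrier once the molecules are placed in a continuum? Two solvents appear here, each with two continuum models. The barrier, counted from the separated molecules, rises by 3.8 kcal/mol on the way from the gas phase into a conductor-like polarizable continuum model of acetonitrile, at B3LYP-D3(BJ)/def2-SVP, in electronic energy. Beside it stands the second model: the barrier, counted from the separated molecules, rises by 3.1 kcal/mol on the way from the gas phase into the SMD (solvation model based on density) continuum model of acetonitrile, at B3LYP-D3(BJ)/def2-SVP, in electronic energy. The other solvent comes next. The barrier, counted from the separated molecules, rises by 2.2 kcal/mol on the way from the gas phase into a conductor-like polarizable continuum model of toluene, at B3LYP-D3(BJ)/def2-SVP, in electronic energy. Beside it stands the second model again: the barrier, counted from the separated molecules, rises by 1.7 kcal/mol on the way from the gas phase into the SMD (solvation model based on density) continuum model of toluene, at B3LYP-D3(BJ)/def2-SVP, in electronic energy.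

That leaves the end of the path. Both sides of the drawing hold the same atoms, with the carbonyl group now at C4 and the hydroxyl group now at C8. How do the two ends of the path stand against each other?

The step has a reaction energy that comes to 0.6 kcal/mol in electronic energy between the minima at the two ends of the path at B3LYP-D3(BJ)/def2-SVP in the gas phase.

The same step shows a reaction energy that comes to -2.5 kcal/mol in electronic energy between the minima at the two ends of the path at ωB97M-V/def2-TZVP//B3LYP-D3(BJ)/def2-SVP in the gas phase.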